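`CC(C)[N-:4]/[N+:5](C)=[N:6]/C.FC(F)(F)[C:3]#[CH:7]`

Groups on the reacting atoms, as drawn. In the three-nitrogen chain, N4 carries an isopropyl group and the formal negative charge, N5 in the middle carries a methyl group and the formal positive charge, and N6 at the other end carries a methyl group. On the alkyne, C3 carries a trifluoromethyl group and C7 carries one hydrogen.

The step as drawn: `CC(C)[N-:4]/[N+:5](C)=[N:6]/C.FC(F)(F)[C:3]#[CH:7]>>CC(C)[N:4]1[N:5](C)[N:6](C)[C:3](C(F)(F)F)=[CH:7]1`.

The step drawn here, read from left to right, is a 1,3-dipolar cycloaddition of an azimine to an alkyne.

Azimine side, for my own bookkeeping: N4-N5 is drawn as a single bond and N5-N6 as a double bond, with the formal charges on N4 and N5. Alkyne side: C3-C7 is the triple bond, and neither of its carbons bears a fluorine directly; all three fluorines sit on the carbon attached to C3.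

Now pair up the ends. N6, the end with the methyl group, meets C3, the carbon with the trifluoromethyl group. N4, the end with the isopropyl group, meets C7, the carbon with the hydrogen. So two bonds form: N6-C3 and N4-C7. N6-N5 drops to a single bond, and C3-C7 goes from a triple bond to a double bond. N5-N4 is drawn single on both sides of the arrow, so I write no change for it here.

At the saddle point the reacting atoms N4, N5, N6, C3 and C7 form a ring of five atoms.

The product is a neutral five-membered ring of three nitrogens and two carbons, with the double bond C3-C7 inside it. N4 now bears C7 as well as its isopropyl group, N6 now bears C3 as well as its methyl group, and the formal charges are gone.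

The geometries come from B3LYP-D3(BJ)/def2-SVP; the barriers, electronic energies in the gas phase, count from the separated molecules.

24.4 kcal/mol at B3LYP/def2-SVP, 15.8 kcal/mol at B3LYP-D3(BJ)/def2-SVP: this step's barrier moves by -8.6 kcal/mol between the two.

Over 255 steps of the class, computed alike, that change has a median of -8.8 kcal/mol; its middle eight tenths run from -10.2 kcal/mol to -7.4 kcal/mol: this step lies inside that span.

What to allow for on a next step of this class computed alike: 1.4 kcal/mol around the barrier at B3LYP/def2-SVP with the class's median added, as in eight of ten or more of these steps.

Tried on this step: 15.6 kcal/mol expected, 15.8 kcal/mol found at B3LYP-D3(BJ)/def2-SVP: off by 0.2 kcal/mol, inside the allowance.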